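In the peroxy acid `N#Cc1cccc([C:5](=[O:1])[O:6][OH:2])c1`, the acyl carbon C5 carries the carbonyl oxygen O1 and the peroxide oxygen O6. O6 is bonded to O2, and O2 carries H2. C5 also carries the aryl ring, where the cyano group stands meta to C5. The partner is ethylene, `[CH2:8]=[CH2:4]`, and the reaction as drawn is `[CH2:8]=[CH2:4].N#Cc1cccc([C:5](=[O:1])[O:6][OH:2])c1>>[CH2:8]1[CH2:4][O:2]1.N#Cc1cccc([C:5]([OH:1])=[O:6])c1`. C8-O2, C4-O2 and H2-O1 form, while O2-H2 and O2-O6 break. The second member, `Clc1ccc([C:5](=[O:1])[O:6][OH:2])cc1`, has a chlorine para to C5 in place of the cyano group. The varied group thus sits on the ring attached to C5. C5 stands in none of the bonds that form or break, whereas its neighbours O1 and O6 each stand in one.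

From these structures the forecaster reasoned that the reacting oxygen would act as an electrophile toward the alkene. It reasoned that a group stabilizing the incipient carboxylate would lower the barrier. It judged the meta cyano group a strong acceptor acting purely by induction. It thought that lone-pair donation would offset part of the pull of the para chlorine. It expected the distance from the ring to the reacting oxygen to attenuate the effect. It concluded that the 3-cyanophenyl member would have the lower barrier and that a gap would separate the two members.

Unless the sentence names something else, read every energy as electronic energy at ωB97M-V/def2-TZVP on geometries from B3LYP-D3(BJ)/def2-SVP in the gas phase and every barrier as measured from the separated molecules. The blind forecast that the 3-cyanophenyl member would have the lower barrier holds: the barrier in electronic energy above the separated molecules at ωB97M-V/def2-TZVP//B3LYP-D3(BJ)/def2-SVP in the gas phase for the 4-chlorophenyl member, 24.6 kcal/mol, is higher than that for the 3-cyanophenyl member, 23.4 kcal/mol. In the calculation, the barrier in electronic energy above the separated molecules at ωB97M-V/def2-TZVP//B3LYP-D3(BJ)/def2-SVP in the gas phase of the 3-cyanophenyl member lies 1.2 kcal/mol below that of the 4-chlorophenyl member. As for the size of that difference, the blind forecast of 1.5 kcal/mol for the gap by which the 3-cyanophenyl member would lie below the other, both barriers taken in electronic energy above the separated molecules at ωB97M-V/def2-TZVP//B3LYP-D3(BJ)/def2-SVP in the gas phase, came out 0.3 kcal/mol too large, which counts as a hit.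

The bond orders are of Wiberg's kind, in the IAO basis and the charges are IAO charges, at B3LYP-D3(BJ)/def2-SVP. The transition state is early in both members. The bond to ask about at this point is O2-O6, which starts at O6 on C5. O2-O6 is further along than H2-O1 at the transition state of the 3-cyanophenyl member, and O2-O6 is further along than O2-H2 at the transition state of the 3-cyanophenyl member. At the transition state of the 4-chlorophenyl member, O2-O6 is further along than H2-O1, and O2-O6 is further along than O2-H2 at the transition state of the 4-chlorophenyl member. O1, the other oxygen on C5, receives H2 in the same step. At the transition state of the 3-cyanophenyl member, H2-O1 is less advanced than C8-O2, and C8-O2 is further along than H2-O1 at the transition state of the 4-chlorophenyl member. On the ethylene side, both carbons bond to O2. C8-O2 and C4-O2 are about equally far along at the transition state of the 3-cyanophenyl member, and at the transition state of the 4-chlorophenyl member, C8-O2 and C4-O2 are about equally far along. Across the pair, the two members are about the same in the share of its change in bond order that C8-O2 has made, the share of its change in bond order that C4-O2 has made, the share of its change in bond order that H2-O1 has made, the share of its change in bond order that O2-H2 has made, the share of its change in bond order that O2-O6 has made, the charge on C8, the charge on C4, the charge on O2, the charge on H2, the charge on O6 and the charge on O1, all at the transition state. At the product end of the path, the reaction energy in electronic energy between the separate, relaxed molecules of the two sides at ωB97M-V/def2-TZVP//B3LYP-D3(BJ)/def2-SVP in the gas phase for the 4-chlorophenyl member, -48.8 kcal/mol, and that for the 3-cyanophenyl member, -49.4 kcal/mol, are about the same. The barrier in electronic energy above the separated molecules at B3LYP-D3(BJ)/def2-SVP in the gas phase for the 4-chlorophenyl member, 14.7 kcal/mol, is higher than that for the 3-cyanophenyl member, 13.5 kcal/mol.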